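Three bonds have to be made or broken in `C[NH:3][C:8](=[O:7])[CH2:9][C:2]#N>>[O:7]=[C:8]=[CH2:9].C[NH:3][C:2]#N`: N3-C2 forms, while C9-C2 and N3-C8 break. A carbon-nitrogen bond forms, a carbon-carbon bond breaks, a carbon-nitrogen bond breaks and a carbon-carbon single bond becomes a double bond: this step and the other members of its class, steps that start from one molecule, taken from two public data sets and computed anew, share this pattern of bonds. In the steps of one class the same bonds change and the same ones share an atom; the members have at most 10 non-hydrogen atoms. The starting material `C[NH:3][C:8](=[O:7])[CH2:9][C:2]#N` is an open-chain secondary amide with a cyano group at the end of its chain. N3 carries a methyl group and one hydrogen, and its third bond goes to the carbonyl carbon C8, which holds O7 as a double bond. C8 is joined to the methylene carbon C9, and C9 is joined to C2, the carbon of the cyano group, which has its triple bond to an unlabelled nitrogen. The molecule holds no ring and is neutral, with no formal charge on any atom. At the saddle point N3, C8, C9 and C2 make up a four-membered ring, and O7 lies outside it. The products are two neutral molecules. In the ketene `[CH2:9]=[C:8]=[O:7]`, C9-C8 rises to a double bond, and C8 bears nothing beyond C9 and O7. In the cyanamide `C[NH:3][C:2]#N`, N3 bears the cyano group through its new bond to C2. The geometries come from B3LYP-D3(BJ)/def2-SVP; the barriers, electronic energies in the gas phase, count from the minimum at the reactant end of the path. 87.6 kcal/mol at B3LYP-D3(BJ)/def2-SVP, 89.9 kcal/mol at ωB97M-V/def2-TZVP: this step's barrier moves by +2.3 kcal/mol between the two. The class's own record, 419 steps computed alike: a median move of +3.8 kcal/mol, eight of ten from +0.7 kcal/mol to +7.7 kcal/mol: this step lies inside that span. The class's median move, +3.8 kcal/mol, is smaller than the allowance, so it is the allowance that counts; the barrier at ωB97M-V/def2-TZVP of a next step computed alike is estimated by its barrier at B3LYP-D3(BJ)/def2-SVP with the class's median added, give or take 3.9 kcal/mol: the sum lay that near in eight of ten or more of the steps counted. Two distances for this step: 2.3 kcal/mol between its barriers at B3LYP-D3(BJ)/def2-SVP and at ωB97M-V/def2-TZVP as they stand, 1.5 kcal/mol once the median is added (91.4 kcal/mol): the latter is within the allowance. This step is one of the 419 steps counted.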